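Question: for the cycloaddition of `[CH2:7]=[CH:9][C:2](=[CH2:4])Br` with `[CH2:3]=[C:5](Br)C=O`, describe the step from its structures and state how high its barrier is at each level of theory applied to it.

At the saddle point the reacting atoms form a ring of six: C7, C9, C2 and C4 of the diene `Br[C:2]([CH:9]=[CH2:7])=[CH2:4]`, and C5 and C3 of its partner `O=C[C:5](Br)=[CH2:3]`. The whole step is `Br[C:2]([CH:9]=[CH2:7])=[CH2:4].O=C[C:5](Br)=[CH2:3]>>O=C[C@@:5]1(Br)[CH2:4][C:2](Br)=[CH:9][CH2:7][CH2:3]1`. Two bonds form. C7-C3 is a new bond between the two unsubstituted methylene ends. C4-C5 is a new bond between the other methylene end of the diene and the carbon that bears both bromine and the aldehyde group. Within the diene, C7-C9 drops to a single bond and C2-C4 drops to a single bond, while C9-C2 rises to a double bond. In the partner, C3-C5 drops to a single bond. The product `O=C[C@:5]1(Br)[CH2:3][CH2:7][CH:9]=[C:2](Br)[CH2:4]1` is a cyclohexene in which C5 has become a stereocentre. The diene reacts in its s-cis form, and the transition state is the endo one.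

The saddle point and the minima on both sides were optimised at B3LYP-D3(BJ)/def2-SVP in the gas phase; each other level is a single point on those structures. How high is the barrier at the geometry's own level, and what does each other level make of it? As a convention, unless something else is named, an energy here is an electronic energy at B3LYP-D3(BJ)/def2-SVP in the gas phase, and a barrier is counted from the separated molecules.

The geometry's own level yields a barrier of 8.9 kcal/mol in electronic energy above the separated molecules at B3LYP-D3(BJ)/def2-SVP in the gas phase. Next in the list stands a barrier of 15.8 kcal/mol in electronic energy above the separated molecules at M06-2X/def2-TZVP//B3LYP-D3(BJ)/def2-SVP in the gas phase. With the third functional and the geometry's own basis set comes a barrier of 7.1 kcal/mol in electronic energy above the separated molecules at PBE0-D3(BJ)/def2-SVP//B3LYP-D3(BJ)/def2-SVP in the gas phase. The same functional with the other basis set has a barrier of 10.1 kcal/mol in electronic energy above the separated molecules at PBE0-D3(BJ)/def2-TZVP//B3LYP-D3(BJ)/def2-SVP in the gas phase. The fifth level returns a barrier of 16.5 kcal/mol in electronic energy above the separated molecules at ωB97M-V/def2-TZVP//B3LYP-D3(BJ)/def2-SVP in the gas phase.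

How does the energy of the whole step come out? The optimisation level finds a reaction energy of -49.8 kcal/mol in electronic energy between the separate, relaxed molecules of the two sides at B3LYP-D3(BJ)/def2-SVP in the gas phase. The single points give, in the same order, a reaction energy of -47.8 kcal/mol in electronic energy between the separate, relaxed molecules of the two sides at M06-2X/def2-TZVP//B3LYP-D3(BJ)/def2-SVP in the gas phase and a reaction energy of -59.5 kcal/mol in electronic energy between the separate, relaxed molecules of the two sides at PBE0-D3(BJ)/def2-SVP//B3LYP-D3(BJ)/def2-SVP in the gas phase. Then come a reaction energy of -52.9 kcal/mol in electronic energy between the separate, relaxed molecules of the two sides at PBE0-D3(BJ)/def2-TZVP//B3LYP-D3(BJ)/def2-SVP in the gas phase and a reaction energy of -49.9 kcal/mol in electronic energy between the separate, relaxed molecules of the two sides at ωB97M-V/def2-TZVP//B3LYP-D3(BJ)/def2-SVP in the gas phase.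

Now the shifts of the barrier. Going from B3LYP-D3(BJ)/def2-SVP to M06-2X/def2-TZVP//B3LYP-D3(BJ)/def2-SVP, in electronic energy in the gas phase, raises the barrier, counted from the separated molecules, by 6.9 kcal/mol. Going from B3LYP-D3(BJ)/def2-SVP to PBE0-D3(BJ)/def2-SVP//B3LYP-D3(BJ)/def2-SVP, in electronic energy in the gas phase, lowers the barrier, counted from the separated molecules, by 1.7 kcal/mol. Going from B3LYP-D3(BJ)/def2-SVP to PBE0-D3(BJ)/def2-TZVP//B3LYP-D3(BJ)/def2-SVP, in electronic energy in the gas phase, raises the barrier, counted from the separated molecules, by 1.2 kcal/mol. Going from B3LYP-D3(BJ)/def2-SVP to ωB97M-V/def2-TZVP//B3LYP-D3(BJ)/def2-SVP, in electronic energy in the gas phase, raises the barrier, counted from the separated molecules, by 7.7 kcal/mol.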